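Let us put both molecules on the board and read what is drawn. The first is `O=[C:9]=[CH:4]Br`: C9 carries the carbonyl oxygen on one side and is doubly bonded to C4 on the other, and C4 bears a bromine and a hydrogen. The second is `C1CO[CH:1]=[CH:3]C1`, a six-membered ring with one oxygen in it. That ring oxygen is bonded directly to C1, and C1 is doubly bonded to C3, whose other neighbour is a ring methylene group. We have two double bonds between carbon atoms, each with a heteroatom beside it.

Now the product, `O=[C:9]1[C@@H:4](Br)[C@@H:3]2CCCO[C@H:1]12`. C4-C3 forms and C9-C1 forms, which closes a four-membered ring of C9, C4, C3 and C1 fused onto the six-membered one. C4-C9 drops to a single bond, C1-C3 drops to a single bond, and the carbonyl oxygen stays on C9. In the product the bromine-bearing C4 is next to C3, and the carbonyl carbon C9 is next to C1, the carbon that holds the ring oxygen. Three stereocentres are drawn, at C4, C3 and C1.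

What do we want to know? How high is the saddle point of this ring closure? What is the energy of the bicyclic ketone against the two starting molecules? And what does each answer become when the energy is evaluated at another level? Before any energy goes on the board, we fix the convention: barriers are counted from the separated molecules; unless something else is named they are given in electronic energy, in the gas phase, at B3LYP-D3(BJ)/def2-SVP. The saddle point and the minima on both sides were optimised at that level, and every other level we write down is a single point on those structures.

We start with the geometry's own level, where the calculation gives a 21.8 kcal/mol barrier in electronic energy above the separated molecules at B3LYP-D3(BJ)/def2-SVP in the gas phase. For the product side we write a reaction energy of -26.5 kcal/mol in electronic energy between the separate, relaxed molecules of the two sides at B3LYP-D3(BJ)/def2-SVP in the gas phase.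

Next we keep the name of the method and change the basis set. The climb comes out as a 24.1 kcal/mol barrier in electronic energy above the separated molecules at B3LYP-D3(BJ)/def2-TZVP//B3LYP-D3(BJ)/def2-SVP in the gas phase. Set against our starting entry, going from B3LYP-D3(BJ)/def2-SVP to B3LYP-D3(BJ)/def2-TZVP//B3LYP-D3(BJ)/def2-SVP, in electronic energy in the gas phase, raises the barrier, counted from the separated molecules, by 2.3 kcal/mol. The ring closure then has a reaction energy of -20.5 kcal/mol in electronic energy between the separate, relaxed molecules of the two sides at B3LYP-D3(BJ)/def2-TZVP//B3LYP-D3(BJ)/def2-SVP in the gas phase.

The third line on the board is a different level again, and the computed entry is a 20.1 kcal/mol barrier in electronic energy above the separated molecules at PBE0-D3(BJ)/def2-TZVP//B3LYP-D3(BJ)/def2-SVP in the gas phase. Here going from B3LYP-D3(BJ)/def2-SVP to PBE0-D3(BJ)/def2-TZVP//B3LYP-D3(BJ)/def2-SVP, in electronic energy in the gas phase, lowers the barrier, counted from the separated molecules, by 1.7 kcal/mol. Beside it stands a reaction energy of -29.7 kcal/mol in electronic energy between the separate, relaxed molecules of the two sides at PBE0-D3(BJ)/def2-TZVP//B3LYP-D3(BJ)/def2-SVP in the gas phase.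

One line remains. For the product we note a reaction energy of -26.4 kcal/mol in electronic energy between the separate, relaxed molecules of the two sides at ωB97X-D/def2-TZVP//B3LYP-D3(BJ)/def2-SVP in the gas phase. The saddle point gets a 27.2 kcal/mol barrier in electronic energy above the separated molecules at ωB97X-D/def2-TZVP//B3LYP-D3(BJ)/def2-SVP in the gas phase. Against the geometry's own level, going from B3LYP-D3(BJ)/def2-SVP to ωB97X-D/def2-TZVP//B3LYP-D3(BJ)/def2-SVP, in electronic energy in the gas phase, raises the barrier, counted from the separated molecules, by 5.4 kcal/mol.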